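A phenyl group at one end, an ethyl group and a methyl group at the other: that is what I see in `CC/[C:7]([CH-:3][N+:5]#[C:9]c1ccccc1)=[N:1]\C>>CC[c:7]1[cH:3][n:5][c:9](-c2ccccc2)[n:1]1C`. The phenyl group sits on C9, the carbon at the end of the triple bond to N5. N5 carries the formal positive charge, and its other neighbour, C3, carries one hydrogen and the formal negative charge. C3 is joined to C7, which bears the ethyl group and is double-bonded to N1. The methyl group sits on N1. The one new bond as drawn is C9-N1, and the product has a five-membered ring. As drawn, from left to right, this step is a ring closure of a C-imidoyl nitrile ylide to an imidazole.

The saddle point and the minima on both sides were optimised at B3LYP-D3(BJ)/def2-SVP in the gas phase, and every other level is a single point on those structures. How high is the barrier for this step? How much does that number differ from one level to the next? And what does each level give for the reaction energy?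

For a start, unless the sentence names something else, read every energy as electronic energy at B3LYP-D3(BJ)/def2-SVP in the gas phase and every barrier as measured from the reactant at its lowest located minimum. In the calculation, the step has a barrier that comes to 2.1 kcal/mol above the reactant at its lowest located minimum, in electronic energy at B3LYP-D3(BJ)/def2-SVP in the gas phase. The first single point gives a barrier that comes to 1.9 kcal/mol above the reactant at its lowest located minimum, in electronic energy at B3LYP/def2-SVP//B3LYP-D3(BJ)/def2-SVP in the gas phase. Next comes a barrier that comes to 1.5 kcal/mol above the reactant at its lowest located minimum, in electronic energy at PBE0-D3(BJ)/def2-SVP//B3LYP-D3(BJ)/def2-SVP in the gas phase. A further functional and basis set give a barrier that comes to 3.8 kcal/mol above the reactant at its lowest located minimum, in electronic energy at ωB97X-D/def2-TZVP//B3LYP-D3(BJ)/def2-SVP in the gas phase. The remaining single point has a barrier that comes to 3.7 kcal/mol above the reactant at its lowest located minimum, in electronic energy at B3LYP-D3(BJ)/6-31G(d)//B3LYP-D3(BJ)/def2-SVP in the gas phase.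

Now the product side. The geometry's own level has a reaction energy that comes to -59.9 kcal/mol between the reactant and the product, each at its lowest located minimum, in electronic energy at B3LYP-D3(BJ)/def2-SVP in the gas phase. The first single point gives a reaction energy that comes to -58.5 kcal/mol between the reactant and the product, each at its lowest located minimum, in electronic energy at B3LYP/def2-SVP//B3LYP-D3(BJ)/def2-SVP in the gas phase. Next comes a reaction energy that comes to -67.4 kcal/mol between the reactant and the product, each at its lowest located minimum, in electronic energy at PBE0-D3(BJ)/def2-SVP//B3LYP-D3(BJ)/def2-SVP in the gas phase. After that stands a reaction energy that comes to -64.9 kcal/mol between the reactant and the product, each at its lowest located minimum, in electronic energy at ωB97X-D/def2-TZVP//B3LYP-D3(BJ)/def2-SVP in the gas phase. The remaining single point has a reaction energy that comes to -58.8 kcal/mol between the reactant and the product, each at its lowest located minimum, in electronic energy at B3LYP-D3(BJ)/6-31G(d)//B3LYP-D3(BJ)/def2-SVP in the gas phase.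

How far does each barrier sit from the one at the geometry's own level? For the dispersion term, at B3LYP-D3(BJ)/def2-SVP, in electronic energy, the D3(BJ) dispersion term moves the barrier, counted from the reactant at its lowest located minimum, by 0.2 kcal/mol: the two values count as about the same. For the next single point, from B3LYP-D3(BJ)/def2-SVP to PBE0-D3(BJ)/def2-SVP//B3LYP-D3(BJ)/def2-SVP the barrier, counted from the reactant at its lowest located minimum, moves by 0.6 kcal/mol: the two values count as about the same; both barriers are in electronic energy in the gas phase. For the one after it, from B3LYP-D3(BJ)/def2-SVP to ωB97X-D/def2-TZVP//B3LYP-D3(BJ)/def2-SVP the barrier, counted from the reactant at its lowest located minimum, rises by 1.7 kcal/mol; both barriers are in electronic energy in the gas phase. Finally, with the basis set as the one change, from B3LYP-D3(BJ)/def2-SVP to B3LYP-D3(BJ)/6-31G(d)//B3LYP-D3(BJ)/def2-SVP the barrier, counted from the reactant at its lowest located minimum, rises by 1.6 kcal/mol; both barriers are in electronic energy in the gas phase.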